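Which bonds have to be made and broken in the step `CC(C)O[CH2:2][CH2:4][Se@:7](C)=[O:3]>>CC(C)O[CH:2]=[CH2:4].C[Se:7][OH:3]`, and what barrier does the calculation find for it?

As drawn, from left to right, this step is a selenoxide syn elimination.

H2-O3 has to be made, H2-C2 and C4-Se7 have to be broken, C2-C4 rises to a double bond, and Se7-O3 drops to a single bond. The reactant `CC(C)O[CH2:2][CH2:4][Se@:7](C)=[O:3]` is a single molecule, an ether that carries a selenoxide on its chain. An isopropyl group stands on the ether oxygen, and that oxygen is bonded to C2. C2 is a methylene carbon: it carries H2, a second hydrogen, the ether oxygen and C4. C4 is a methylene carbon as well, with two hydrogens of its own, and it links C2 to Se7. Se7 bears C4, a methyl group and O3. O3 is drawn doubly bonded to Se7 and has no other partner. The drawing gives Se7 a defined configuration. H2 and Se7 therefore stand on neighbouring carbons, C2 and C4, and the atom that receives H2 is the oxygen on Se7. The ether oxygen sits on C2, the carbon that gives up H2, and none of its own bonds is among those that change. The isopropyl group and the methyl group on Se7 also stay as drawn. Two molecules come out of the step. In `[CH2:4]=[CH:2]OC(C)C`, isopropyl vinyl ether, the new feature is the double bond between C2 and C4: C2 now bears the ether oxygen and one hydrogen, and C4 bears two hydrogens. In `C[Se:7][OH:3]`, methaneselenenic acid, O3 now bears the former H2, and Se7 has lost its link to carbon C4.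

Barriers from the reactant at its lowest located minimum, in electronic energy, in the gas phase, on geometries optimised at B3LYP-D3(BJ)/def2-SVP. 22.9 kcal/mol at B3LYP-D3(BJ)/def2-SVP, 26.2 kcal/mol at B3LYP-D3(BJ)/def2-TZVP: this step's barrier moves by +3.3 kcal/mol between the two. In its class, 35 steps computed alike, the same change comes to +2.8 kcal/mol in the median and to between +1.9 kcal/mol and +3.3 kcal/mol in eight of ten: this step lies at the upper edge of that span. What to allow for on a next step of this class computed alike: 0.9 kcal/mol around the barrier at B3LYP-D3(BJ)/def2-SVP with the class's median added, as in eight of ten or more of these steps. This step's own sum, 25.7 kcal/mol, misses its barrier at B3LYP-D3(BJ)/def2-TZVP by 0.5 kcal/mol: within the allowance; without the median added the miss is 3.3 kcal/mol; this step is one of the 35 steps counted.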